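In `C/[N:6]=[CH:5]/[CH:4]=[CH:8]\[O:7][C:1](=O)c1ccc(C(F)(F)F)cc1>>C[N:6](/[CH:5]=[CH:4]\[CH:8]=[O:7])[C:1](=O)c1ccc(C(F)(F)F)cc1`, the bond N6-C1 has to be made and the bond O7-C1 has to be broken. As drawn, from left to right, this step is a 1,5-shift of an acyl group from oxygen to nitrogen.

The reactant holds a chain of five atoms, N6, C5, C4, C8 and O7, with an imine nitrogen at one end and an enol ester oxygen at the other. N6 carries a methyl group and a double bond to C5, and it has no bond to C1. C5 and C4 each bear one hydrogen and are joined to each other by a single bond. C4 is doubly bonded to C8, which bears one hydrogen and the oxygen O7. O7 links C8 to C1, the ester carbon. Besides O7, C1 carries a carbonyl oxygen and a benzene ring, and that ring has a trifluoromethyl group at the position opposite C1. The carbonyl oxygen and the ring stay on C1 in the product, and the methyl group stays on N6.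

Beside the two bonds named at the start, four bonds of the chain change their order. N6-C5 drops to a single bond, and C5-C4 rises to a double bond. C4-C8 drops to a single bond, and C8-O7 rises to a double bond.

In the product, N6 bears the methyl group, C5 and C1, and is the nitrogen of a tertiary amide with C1 as its carbonyl carbon. C8 bears one hydrogen and O7 as an aldehyde group, and the new double bond C5-C4 links that aldehyde carbon, through C4, to the amide nitrogen.

Both barriers are electronic energies in the gas phase, counted from the reactant at its lowest located minimum, on geometries from B3LYP-D3(BJ)/def2-SVP. -4.6 kcal/mol: by so much this step's barrier moves from B3LYP/def2-SVP, 16.4 kcal/mol, to B3LYP-D3(BJ)/def2-SVP, 11.8 kcal/mol. In its class, 64 steps computed alike, the same change comes to -1.8 kcal/mol in the median and to between -4.8 kcal/mol and -0.6 kcal/mol in eight of ten: this step lies inside that span. For a next step of this class computed alike: add the class's median to the barrier at B3LYP/def2-SVP and allow for 3.0 kcal/mol: so near the sum came to the barrier at B3LYP-D3(BJ)/def2-SVP in eight of ten or more of these steps. Held against this step: the sum, 14.6 kcal/mol, lies 2.8 kcal/mol from the barrier at B3LYP-D3(BJ)/def2-SVP, 11.8 kcal/mol: inside the allowance.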